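`C[n:5]1[n:8][cH:7][n:9][n:3]1>>C[N-:5][N+:8]#[CH:7].[N:9]#[N:3]`

`COc1ccc(-[n:5]2[n:8][cH:7][n:9][n:3]2)cc1>>COc1ccc([N-:5][N+:8]#[CH:7])cc1.[N:9]#[N:3]`

The two reactions drawn here belong to one class: read from left to right, each is a loss of dinitrogen from a 2-substituted tetrazole to a nitrile imine.

Same core in the methyl member and the 4-methoxyphenyl member: a tetrazole ring, five-membered, with four nitrogen atoms and one carbon, and that carbon carries a hydrogen. Going round the ring, the labels run N5, N8, C7, N9, N3, and N3 is bonded back to N5. Two bonds break, the same two in each member: C7-N9 and N5-N3. No bond forms between atoms that were apart in the reactant. Those two cuts take N3 and N9 out of the ring as dinitrogen, drawn with a triple bond between them. What remains is an open chain of N5, N8 and C7, with the hydrogen still on C7. In the drawn product C7-N8 is a triple bond, N8 has the formal positive charge and N5 the formal negative charge. That chain is the nitrile imine, the other product. The one change between the members is the group on N5, and N5 is itself a reacting atom: it loses its bond to N3. In the methyl member that group is a methyl, its carbon bonded straight to N5. In the 4-methoxyphenyl member it is a benzene ring bonded to N5 through one ring carbon, with the methoxy group on the ring carbon opposite that one, away from the reacting atoms.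

Electronic energy and the gas phase apply to every barrier here; no structure is optimised anew for either level: the geometries are those of B3LYP-D3(BJ)/def2-SVP; a barrier means, for both members, the height above the reactant at its lowest located minimum; a gap is called only where it is larger than 1.0 kcal/mol.

The methyl member comes to a barrier of 52.5 kcal/mol at M06-2X/def2-TZVP, the 4-methoxyphenyl member to one of 48.3 kcal/mol; the gap is 4.2 kcal/mol, and the lower barrier is the 4-methoxyphenyl member's.

At ωB97M-V/def2-TZVP, the methyl member has a barrier of 52.8 kcal/mol and the 4-methoxyphenyl member one of 49.2 kcal/mol: the 4-methoxyphenyl member has the lower barrier, by 3.6 kcal/mol.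

Set against M06-2X/def2-TZVP, ωB97M-V/def2-TZVP moves the methyl member's barrier by +0.3 kcal/mol and the 4-methoxyphenyl member's by +0.9 kcal/mol; with its sign, as the 4-methoxyphenyl member's barrier less the methyl member's, the gap reads -4.2 kcal/mol and then -3.6 kcal/mol: a move of 0.6 kcal/mol.

For the 46 pairs counted in this class, which 46 reactions make up, the sizes of the moves have these medians: 0.9 kcal/mol for a barrier, 0.2 kcal/mol for a gap; for eight of ten gaps the move is 0.6 kcal/mol or less; of the 30 pairs whose gap is called at M06-2X/def2-TZVP, the order at ωB97M-V/def2-TZVP is the same in 28, the reverse in none and too close to call in 2; this pair is one of those counted.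

Where a further pair of the class comes in, the gap at ωB97M-V/def2-TZVP is estimated as the gap at M06-2X/def2-TZVP, plus or minus 0.6 kcal/mol in eight cases of ten; the barriers themselves move at least twice as far: 0.9 kcal/mol in the median against 0.2 kcal/mol; these numbers leave aside how near either level comes to the truth.

This pair's gap moves by 0.6 kcal/mol, within the allowance of 0.6 kcal/mol; and the order stands: the lower barrier is the 4-methoxyphenyl member's at M06-2X/def2-TZVP and at ωB97M-V/def2-TZVP.

How often such an estimate holds was counted on some computed cases of the class; for further cases it may hold less often.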